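Let us put up what the forecaster could see and what it could not. It saw the drawn reactant `C/[CH:1]=[C:2](\C)[CH2:5][N:4](C)[NH2:7]`, the two products `C[CH2:1][C:2](C)=[CH2:5]` and `[H]/[N:7]=[N:4]/C`, and the list of bonds that change. It saw no number from any calculation.

We read the drawing ourselves. H7 sits on N7 in the reactant and on C1 in the product. That means N7-H7 breaks and C1-H7 forms. C5-N4 breaks as well, and this gives two molecules. The double bond drawn at C2-C1 drops to a single bond. C5-C2 rises to a double bond, and N4-N7 rises to a double bond too. The reacting atoms H7, N7, N4, C5, C2 and C1 close a ring of six atoms at the transition state.

Now the forecaster's reasoning. The forecaster reasoned that the departing nitrogen fragment offers only a weak driving force. It expected the allylic bond to nitrogen to be rather weak, since a lone pair stands next to it. The forecaster thought the hydrogen on the terminal nitrogen fairly easy to give up. From this it expected a barrier below those of all-carbon relatives and near those of related reactions with heteroatoms. The forecaster argued that the methyl group on the accepting carbon would hamper the transfer somewhat, while it thought the methyl group on the middle carbon would mildly stabilise the developing allyl character. For the geometry, the forecaster pictured the hydrogen as roughly in the middle of its transfer and expected it to sit a little closer to carbon than a symmetric picture would have it. It expected the bond from carbon to nitrogen to be substantially stretched from a single bond. With both changes about equally advanced and an energy change that it guessed to be close to nothing, the forecaster judged that the transition state would be central.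

The RGD1 data set reports no path followed from this saddle point at a DFT level; it assigned the saddle point to this reaction with a trained classifier. The saddle point and the energies are the set's: electronic energies at B3LYP-D3/TZVP in the gas phase, each side as the set optimised it, each molecule on its own. Ours, at B3LYP-D3(BJ)/def2-SVP on the set's geometries, are the bond orders (Wiberg, IAO basis) and the IAO charges.

We begin with the hydrogen at the saddle point. The optimised structure has C1-H7 at 1.50 Å at the transition state and N7-H7 at 1.22 Å. The hydrogen is still nearer to nitrogen, so the guess that it would sit a little towards carbon does not hold. On the new bond to carbon: the forecast of 1.45 Å for C1-H7 is 0.05 Å shorter than the calculated value and counts as a hit. Next we ask about the bond that holds the two fragments to each other. In the calculation we find C5-N4 at 2.33 Å. The forecast of 2.05 Å for C5-N4 is 0.28 Å shorter than the calculated value.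

The bond orders speak to how far each bond has come. For the hydrogen, C1-H7 stands at 34% of its change in bond order, and N7-H7 stands at 37% of its change in bond order. For the heavy atoms, C5-N4 stands at 67% of its change in bond order. At the transition state, C5-N4 is further along than C1-H7. The two changes are thus less evenly advanced than the forecaster guessed. Over all three, on average the three forming and breaking bonds stand at 46% of their change in bond order at the transition state. As for the look of the saddle point, the blind forecast that the transition state would be central holds: this is a central transition state.

Only now do we write the energies on the board. Between the two sides the computed balance is a reaction energy of 16.8 kcal/mol. At this level, with the products separate, that is further uphill than the forecaster's guess of close to nothing. For the way back there is a reverse barrier of 25.6 kcal/mol above the separate products. In the forward direction the calculation gives a 42.5 kcal/mol barrier above the reactant. Set against that height, the blind forecast of 36.0 kcal/mol for the barrier lies 6.5 kcal/mol under the calculated value.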